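`Br[C:7]#[N+:1][O-:4].O=C[C:6](Br)=[CH2:2]`

Five atoms make up the ring in which the bonds change at the saddle point: C7, N1 and O4 of `Br[C:7]#[N+:1][O-:4]`, and C6 and C2 of `O=C[C:6](Br)=[CH2:2]`. In the first molecule a bromine sits on C7, C7 is drawn with a triple bond to N1, N1 carries a formal positive charge and O4 a formal negative one. In the second molecule C6 bears a bromine and the aldehyde group, and C2 is a methylene end. C7-C6 forms and O4-C2 forms. C7-N1 drops to a double bond, and C6-C2 drops to a single bond. The product `O=C[C@@:6]1(Br)[C:7](Br)=[N:1][O:4][CH2:2]1` is a heterocycle whose formal charges are gone and in which C6 has become a stereocentre with four different neighbours. The transition state has the aldehyde carbonyl group s-cis to the reacting C6-C2 double bond. It was located, like the minima on both sides of it, at B3LYP-D3(BJ)/def2-SVP in the gas phase; every other level is a single point on those optimised structures.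

Two questions are open. How high is the barrier of this addition? And by how much does the number differ when the energy is taken at another level?

The convention comes before any energy: barriers are counted from the separated molecules; unless something else is named they are given in electronic energy, in the gas phase, at B3LYP-D3(BJ)/def2-SVP.

The shifts are taken from the level of the geometries, beginning with the change of basis set alone. In electronic energy in the gas phase, the change from B3LYP-D3(BJ)/def2-SVP to B3LYP-D3(BJ)/def2-TZVP//B3LYP-D3(BJ)/def2-SVP raises the barrier, counted from the separated molecules, by 2.5 kcal/mol. The next level has another name in both of its parts. In electronic energy in the gas phase, the change from B3LYP-D3(BJ)/def2-SVP to ωB97X-D/def2-TZVP//B3LYP-D3(BJ)/def2-SVP raises the barrier, counted from the separated molecules, by 7.9 kcal/mol.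

The barriers themselves are given in the same order of levels. For the addition of the two separate molecules, on the geometries optimised at B3LYP-D3(BJ)/def2-SVP, the saddle point's and those of the minima on both sides, the barrier in electronic energy above the separated molecules in the gas phase comes to 6.0 kcal/mol at B3LYP-D3(BJ)/def2-SVP, 8.5 kcal/mol at B3LYP-D3(BJ)/def2-TZVP and 13.8 kcal/mol at ωB97X-D/def2-TZVP.

What does the ring closure give back once the two new bonds are made? At the level of the geometries the calculation finds a reaction energy of -46.7 kcal/mol in electronic energy between the separate, relaxed molecules of the two sides at B3LYP-D3(BJ)/def2-SVP in the gas phase. The first single point yields a reaction energy of -43.0 kcal/mol in electronic energy between the separate, relaxed molecules of the two sides at B3LYP-D3(BJ)/def2-TZVP//B3LYP-D3(BJ)/def2-SVP in the gas phase. The second single point comes to a reaction energy of -46.8 kcal/mol in electronic energy between the separate, relaxed molecules of the two sides at ωB97X-D/def2-TZVP//B3LYP-D3(BJ)/def2-SVP in the gas phase.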